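`CS/[CH:9]=[CH:3]/[CH:7]=[CH2:2].C1CC1[CH:8]=[O:4]`

The ring of atoms in which the bonds change runs C2, C7, C3, C9, O4, C8 at the saddle point of this reaction: `CS/[CH:9]=[CH:3]/[CH:7]=[CH2:2].C1CC1[CH:8]=[O:4]>>CS[C@H:9]1[CH:3]=[CH:7][CH2:2][C@@H:8](C2CC2)[O:4]1`. These six reacting atoms meet in an endo transition state, with the cyclopropyl group as the reference group.

As drawn, from left to right, this step is a hetero-Diels-Alder reaction of a diene with a heterodienophile.

What does each molecule bring? The diene `[CH2:2]=[CH:7]/[CH:3]=[CH:9]/SC` is a chain of four carbons with double bonds C2-C7 and C3-C9 and a single bond C7-C3 between them. C2 is its methylene end, and C9, the opposite end, carries a hydrogen and a methylthio group through sulfur. The heterodienophile `[O:4]=[CH:8]C1CC1` is an aldehyde: its carbon C8 is double-bonded to O4 and bears a hydrogen and the cyclopropyl group.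

Which bonds change? C2-C8 forms, and C9-O4 forms. C8-O4 drops to a single bond, as do C2-C7 and C3-C9. C7-C3 rises to a double bond.

What is new in the product? `CS[C@H:9]1[CH:3]=[CH:7][CH2:2][C@@H:8](C2CC2)[O:4]1` is a six-membered ring with one oxygen, O4, in it. C9 now bears O4, the methylthio group and a hydrogen; C8 bears O4, the cyclopropyl group and a hydrogen. Both are drawn as stereocentres.

B3LYP-D3(BJ)/def2-SVP for energies, geometries and harmonic frequencies alike, ideal gases at 298.15 K and 1 atm each; in this class two molecules meet at the saddle point, and barriers count from the separated molecules. To reach a free energy of activation the electronic barrier is corrected for zero-point energy, for thermal enthalpy and, through minus the temperature times its change, for entropy. The electronic barrier of this step, 19.4 kcal/mol, becomes 35.3 kcal/mol in free energy: the correction amounts to +15.9 kcal/mol. Two molecules become one unit at the saddle point, so free motion turns into vibration: the entropy term alone comes to +15.0 kcal/mol. Counted over 630 of the class's steps, the correction has a median of +15.1 kcal/mol; the middle four fifths reach from +14.2 kcal/mol to +15.9 kcal/mol; the step told here lies at the upper end of that range. For a further step of the class: its electronic barrier plus 15.1 kcal/mol, margin 0.9 kcal/mol: enough in at least four of five counted steps. On this step the rule predicts 34.5 kcal/mol, the calculation finds 35.3 kcal/mol, 0.8 kcal/mol away, inside the margin.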